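What happens in the step `C[CH2:4][C:2]Cl>>C/[CH:4]=[CH:2]/Cl`, and how high is its barrier?

Start with the left-hand structure, `C[CH2:4][C:2]Cl`, and count what is bonded to each carbon. C2, at the end of the chain, bears the chlorine and is joined to C4, and those two bonds are all it has. It carries no hydrogen and no formal charge is drawn on it, so C2 is a carbene carbon. Next door, C4 is a methylene carbon: it bears the methyl group, two hydrogens, one of them H4, and C2. So the chlorine stands directly on the carbene carbon, and the methyl group stands one atom away from it.

Now look at the right-hand structure, `C/[CH:4]=[CH:2]/Cl`. The same atoms are there, so this is one molecule rearranging, with no partner coming in and nothing leaving. C2 now bears the chlorine and the former H4 and has a double bond to C4. C4 still bears the methyl group and its other hydrogen. As drawn, the methyl group and the chlorine stand on opposite sides of the double bond.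

Setting the two drawings side by side gives the changes. H4 passes from C4 to its neighbour C2: the H4-C2 bond forms and the H4-C4 bond breaks. C4-C2 rises to a double bond. Counting the double bond as two, C2 ends with four bonds, and C4 has four on both sides. The chlorine and the methyl group stay on the carbons that bore them. The step has one saddle point, lying between these two minima.

Each number in a solvent rests on single points at the gas-phase geometries, in electronic energy at B3LYP-D3(BJ)/def2-SVP, and is set against the gas phase; the barrier is counted from the minimum at the reactant end of the path; up to 0.5 kcal/mol counts as about the same. The calculation finds a barrier of 9.4 kcal/mol in the gas phase. With the conductor-like model, acetonitrile lowers the barrier by 2.3 kcal/mol; toluene lowers it by 1.2 kcal/mol. With SMD, acetonitrile lowers the barrier by 3.1 kcal/mol; toluene lowers it by 1.6 kcal/mol. For acetonitrile SMD leaves the barrier 0.8 kcal/mol below the conductor-like model's, the larger of the two gaps between the models. By charge is meant the IAO charge. The named atoms are C2, the carbon bearing the chlorine, C4, the carbon bearing the methyl group, and H4, the hydrogen passing between them; at these atoms H4-C2 forms, H4-C4 breaks and C4-C2 rises to a double bond. Signs aside, the named atoms bear about as much charge at the transition state as at the reactant end of the path. In every 100 steps computed alike whose named atoms bear about as much charge, signs aside, at the transition state, acetonitrile in the conductor-like model lowers the barrier in 46, raises it in 18 and leaves it about the same in 36: this step belongs to the 46 with the lower barrier; in SMD acetonitrile lowers this step's barrier.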